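A: Which bonds change when this mixture reacts, and how large is the barrier? `C(OCCOC)COC(/[CH:2]=[CH:5]/c1cc(c(co1)O)=O)=O.C1[CH:3]=[CH:9][CH:7]=[CH:6]1.FC(F)(c1cc(NC(Nc2cc(cc(c2)C(F)(F)F)C(F)(F)F)=S)cc(C(F)(F)F)c1)F>>[C@@H:5]1(c2cc(c(O)co2)=O)[C@H:3]2[CH:9]=[CH:7][C@@H:6]([C@H:2]1C(OCCOCCOC)=O)C2.FC(c1cc(cc(c1)C(F)(F)F)NC(Nc1cc(cc(C(F)(F)F)c1)C(F)(F)F)=S)(F)F`

B: Let us read the groups around the reacting atoms. In the substrate, a double bond joins C2 and C5. C2 carries the ester group, whose chain holds two further ether oxygens. C5 carries a six-membered ring with a ring oxygen, a ring carbonyl and a hydroxyl group. The two ends of that double bond therefore bear different groups. In the cyclopentadiene, double bonds join C3 to C9 and C7 to C6, and a methylene group links C3 and C6. The diaryl thiourea has an aryl ring on each nitrogen, each ring with two trifluoromethyl groups, and it is drawn unchanged on both sides of the arrow.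

As drawn, the step is a Diels-Alder reaction of an unsaturated carbonyl compound with a thiourea beside it.

Now compare the drawings of reactants and product. C5-C3 forms, and C2-C6 forms. C2-C5 turns into a single bond, C3-C9 drops to a single bond, C7-C6 becomes single, and C9-C7 turns into a double bond.

Take the two new bonds at the saddle point. With an ester group on C2 and a ring on C5, are they equal in length? The energies and geometries stem from the neural network potential OrbMol v2. The potential stands in for ωB97M-V with def2-TZVPD. Geometries and energies both include a correction from a small network trained on like steps at the potential's target DFT level.

C2-C6 in the transition structure, 2.24 Å, is longer than C5-C3, 2.17 Å. For comparison, the product has C5-C3 of length 1.57 Å at the path's product end and C2-C6 at 1.57 Å at the path's product end.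

Lengths are one measure, and bond orders are another. GFN2-xTB gave the bond orders, of Wiberg's kind. How much bonding do the new contacts carry at the saddle point? Among the new bonds we find C5-C3 with a bond order of 0.34 in the transition structure and C2-C6 with a bond order of 0.29. And what of the bonds drawn in the reactants? The substrate's double bond appears as C2-C5 with a bond order of 1.40 in the transition structure. Around the cyclopentadiene ring we find C3-C9 with a bond order of 1.43, C9-C7 with a bond order of 1.42 and C7-C6 with a bond order of 1.45.

Now the energies. For these, energies are gas-phase electronic energy, counted from the starting minimum; at the reactant end the molecules form one complex.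

How high is the climb? The calculation gives the step a barrier of 16.3 kcal/mol. And where does the step finish? On the product side, the computed step comes with a reaction energy of -23.0 kcal/mol, from one end of the path to the other, where the products stay together as one complex. The start is one located arrangement of the partners, in one conformer, which need not be the lowest. The drawing leaves out a hydrogen bond from a hydrogen on nitrogen of the diaryl thiourea to a carbonyl oxygen (two bonds from C2), present at all three points. A hydrogen bond that is not drawn joins another hydrogen on nitrogen of the diaryl thiourea to a carbonyl oxygen (two bonds from C2) at all three points.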